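Start with what the forecaster could see, and what it could not. It had the reaction as drawn, `C[O:2][CH2:8]/[C:7](C)=[CH:9]/C>>C[O:2][CH:9](C)[C:7](C)=[CH2:8]`, together with the list of bonds that change, the level and the medium. What it lacked was every number of the calculation.

Read the drawing with me, because you have exactly the same material. In the reactant O2 carries a methyl group and is bonded to C8, a methylene carbon joined to C7. C7 carries a methyl group of its own and is double-bonded to C9, which bears another methyl group and one hydrogen. In the product O2 is bonded to C9, and C8 has become a terminal methylene. So what moves? The methoxy group shifts from one end of a three-carbon unit to the other, and the carbon skeleton stays as it was. C9-O2 forms and C8-O2 breaks, while C7-C9 drops to a single bond and C8-C7 rises to a double bond.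

What can you say from that alone? The forecaster reasoned that a concerted migration of this kind would suffer from poor orbital alignment. It argued that loosening all the way to separated charged fragments would be very unfavourable too. The forecaster concluded that neither route would come cheap. The forecaster pictured a tight and polarized pair at the transition state, with positive character shared across the three carbons. The methyl groups on C7 and C9 should stabilise that positive character somewhat and keep the cost from climbing further. Both partial carbon-oxygen bonds were expected to be stretched. It reasoned that the methyl group on C9 would make the forming end secondary, and that C9-O2 should be a little longer than C8-O2 at the transition state. The forecaster judged the reaction close to even, since the product should gain a more substituted carbon-oxygen bond and lose alkene substitution. It inferred that the transition state would stand near the middle of the path.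

Now the calculation. One convention for the energies to come: barriers are counted from the minimum at the reactant end of the path; unless something else is named they are given in electronic energy, in the gas phase, at B3LYP-D3(BJ)/def2-SVP. How does the step balance overall? The calculation arrives at a reaction energy of 0.0 kcal/mol in electronic energy between the minima at the two ends of the path at B3LYP-D3(BJ)/def2-SVP in the gas phase. And how high is the climb? Here you get a barrier of 64.8 kcal/mol in electronic energy above the minimum at the reactant end of the path at B3LYP-D3(BJ)/def2-SVP in the gas phase. The blind forecast of 48.0 kcal/mol for the barrier in electronic energy above the minimum at the reactant end of the path at B3LYP-D3(BJ)/def2-SVP in the gas phase came out 16.8 kcal/mol too low.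

Next, the geometry of the saddle point, where the reacting atoms form a ring of four atoms. Take the forming bond. It ends with a C9-O2 distance of 1.42 Å at the product end of the path, and the optimised saddle point has a C9-O2 distance of 2.25 Å at the transition state. The forecast of 2.20 Å for C9-O2 came out 0.05 Å too short, which counts as a hit. Now the breaking bond. It begins with a C8-O2 distance of 1.41 Å at the reactant end of the path, and the saddle point has a C8-O2 distance of 2.21 Å at the transition state. The forecast of 2.05 Å for C8-O2 came out 0.16 Å too short.

How far has each bond come? For this question, bond orders are Wiberg bond orders in the IAO basis and charges are IAO charges. The two carbon-oxygen bonds stand at a C9-O2 bond order of 0.35 at the transition state and a C8-O2 bond order of 0.38. Inside the three-carbon unit you find a C7-C9 bond order of 1.41 and a C8-C7 bond order of 1.47.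

Now the charges, atom by atom. The oxygen has a charge of -0.38 e on O2 at the reactant end of the path and then a charge of -0.55 e on O2 at the transition state. The carbon receiving it has a charge of -0.14 e on C9 at the reactant end of the path and then a charge of 0.03 e on C9 at the transition state. The carbon it departs from has a charge of -0.03 e on C8 at the reactant end of the path and then a charge of -0.13 e on C8 at the transition state.

Does the path pause anywhere on the way? The path has a single stage. Put the two carbon-oxygen bonds on a common scale next. C9-O2 has covered 36% of the way to its product bond order at the transition state, and C8-O2 has covered 61% of the way to its product bond order. At the transition state, C8-O2 is further along than C9-O2. On average the two forming and breaking bonds stand at 49% of their change in bond order at the transition state. As to the place of the saddle point on the path, the blind forecast that the transition state would be central holds: the saddle point is central.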